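`COC(=O)c1ccc([CH2:7][CH2:2][O:4][CH:6]=[O:3])cc1`

Three bonds concern us on this board: H7-C7 and C2-O4 have to break, and H7-O3 has to form, in the step `COC(=O)c1ccc([CH2:7][CH2:2][O:4][CH:6]=[O:3])cc1>>COC(=O)c1ccc([CH:7]=[CH2:2])cc1.[O:4]=[CH:6][OH:3]`.

The step drawn here, read from left to right, is an ester pyrolysis (syn elimination of an acid from a carboxylic or carbonic ester).

Let us read the left side of the drawing. C7 carries the benzene ring and H7, and C2 carries O4. O4 is bonded to C6, and C6 bears O3 as its carbonyl oxygen. The methyl ester group on the ring carries no labels on its atoms. On the right side stand `[CH2:2]=[CH:7]c1ccc(C(=O)OC)cc1` and `[O:4]=[CH:6][OH:3]`: in the second of these the former H7 is bonded to O3, and O4 is now the carbonyl oxygen. Reading across the arrow, C7-C2 rises to a double bond, O4-C6 rises to a double bond and C6-O3 drops to a single bond. Let us walk round the reacting atoms: H7 on C7, C7 to C2, C2 to O4, O4 to C6, C6 to O3, and O3 back to H7. At the transition state these atoms form a ring of six atoms.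

The drawing leaves three things open: how high the path climbs, where along it the transition state lies, and how far the changing bonds have come there. We take them in turn, and we need two conventions on the board. For the heights, unless something else is named, an energy here is an electronic energy at B3LYP-D3(BJ)/def2-SVP in the gas phase, and a barrier is counted from the minimum at the reactant end of the path. For the bonds, by bond order is meant the Wiberg bond order in the IAO basis, by charge the IAO charge.

How high does this path climb? The calculation finds a 44.1 kcal/mol barrier in electronic energy above the minimum at the reactant end of the path at B3LYP-D3(BJ)/def2-SVP in the gas phase. Beside it stands a 48.7 kcal/mol barrier in electronic energy above the minimum at the reactant end of the path at ωB97M-V/def2-TZVP//B3LYP-D3(BJ)/def2-SVP in the gas phase. The path has a single stage.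

Where does the transition state lie? The transition state lies at 53% of the stretch of the path in which the bonds change.

And how far have H7-C7, C2-O4 and H7-O3 come there? The three forming and breaking bonds have made 54% of their change in bond order at the transition state, on average: by that measure (under 40% early, over 60% late) it is central; where it lies on the way, in per cent of the stretch, is another measure.

Our eyes go to H7, O3, C7, C2 and O4: 53% into the stretch of the path in which the bonds change, the electronic energy at B3LYP-D3(BJ)/def2-SVP in the gas phase stands at 44.1 kcal/mol above the minimum at the reactant end of the path; H7-O3 is 1.25 Å long (bond order 0.41), H7-C7 is 1.37 Å long (0.40), C2-O4 is 1.90 Å long (0.44).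

Then we return to H7-O3, H7-C7 and C2-O4: 99% into that stretch the energy stands at 23.8 kcal/mol; H7-O3 is 0.98 Å long (bond order 0.76), H7-C7 is 1.86 Å long (0.06), C2-O4 is 2.23 Å long (0.08).

At 99% of that stretch the path is not yet at its end: the energy there lies 15.8 kcal/mol above the minimum at the product end of the path. Last on the board stands a reaction energy of 8.0 kcal/mol in electronic energy between the minima at the two ends of the path at B3LYP-D3(BJ)/def2-SVP in the gas phase.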